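`CC(C)(C)[N:8]=[N+:7]=[N-:5].C[C:4]#[C:9]Br>>CC(C)(C)[n:8]1[n:7][n:5][c:9](Br)[c:4]1C`

`Clc1ccc([N:8]=[N+:7]=[N-:5])cc1.C[C:4]#[C:9]Br>>C[c:4]1[n:8](-c2ccc(Cl)cc2)[n:7][n:5][c:9]1Br`

Each of the two reactions drawn here, read from left to right, is a 1,3-dipolar cycloaddition of an azide to an alkyne.

The alkyne stays the same in the tert-butyl member and the 4-chlorophenyl member: a carbon-carbon triple bond, C4-C9, with a methyl group on C4 and a bromine atom on C9. The azide keeps the same reacting part in both, an unbranched chain of three nitrogen atoms, with N8 carrying the substituent, N7 in the middle with a formal positive charge, and N5 at the free end with a formal negative charge. Two bonds form in both reactions, N8-C4 and N5-C9, each joining one end of the azide chain to one carbon of the alkyne. No bond is drawn as breaking: C4-C9 and the two nitrogen-nitrogen links of the chain remain as bonds of the new ring. The one group that changes is the substituent on N8, an atom of the new bond N8-C4. It is a tert-butyl group in the tert-butyl member, joined through its quaternary carbon, and a 4-chlorophenyl group in the 4-chlorophenyl member, joined through the ring carbon opposite the chlorine. Each product is a triazole, a five-membered ring running N8, N7, N5, C9, C4. C9 carries the bromine atom beside N5, and C4 carries the methyl group beside N8, where the tert-butyl or 4-chlorophenyl group remains.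

At 1.0 kcal/mol or less a gap counts as too close to call; either member's barrier starts from the separated molecules; the barriers are told in electronic energy, all of them at B3LYP-D3(BJ)/def2-SVP; the energies in both media rest on the geometries optimised in the gas phase.

The tert-butyl member comes to a barrier of 17.6 kcal/mol in the gas phase, the 4-chlorophenyl member to one of 16.1 kcal/mol; the gap is 1.5 kcal/mol, and the lower barrier is the 4-chlorophenyl member's.

The barriers in a conductor-like polarizable continuum model of acetonitrile are 18.4 kcal/mol for the tert-butyl member and 17.1 kcal/mol for the 4-chlorophenyl member: the 4-chlorophenyl member has the lower one, by 1.3 kcal/mol.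

Going from the gas phase to the conductor-like model of acetonitrile, the barrier of the tert-butyl member moves by +0.8 kcal/mol, that of the 4-chlorophenyl member by +1.0 kcal/mol: the gap (the 4-chlorophenyl member's barrier less the tert-butyl member's) goes from -1.5 kcal/mol to -1.3 kcal/mol and so moves by 0.2 kcal/mol.

Over 420 counted pairs, made of 327 reactions of this class, a barrier's move has a median size of 2.0 kcal/mol, a gap's move one of 0.3 kcal/mol, and eight of ten gaps move by no more than 0.8 kcal/mol; counted over the 226 pairs whose gap is called in the gas phase: the same order in the conductor-like model of acetonitrile in 185, the other order in none, too close to call in 41; this pair is among those counted.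

With a further pair of the class in view, take the gap in the gas phase as the estimate of the gap in the conductor-like model of acetonitrile, usually to within 0.8 kcal/mol; a barrier by itself moves by 2.0 kcal/mol in the median, at least twice as far as a gap (0.3 kcal/mol); what is counted is how the change of medium carries through a pair, not the error of the continuum model.

The gap of this pair moves by 0.2 kcal/mol, which lies within the 0.8 kcal/mol of eight in ten; the 4-chlorophenyl member has the lower barrier in the gas phase and in the conductor-like model of acetonitrile alike: the order holds.

How often such an estimate holds was counted on some computed cases of the class; for further cases it may hold less often.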